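Start with the two reactions as drawn. The cyclopropyl member runs `CC(=O)[N-:5]/[N+:2](C)=[N:4]/C.C1CC1[CH:8]=[CH2:7]>>CC(=O)[N:5]1[N:2](C)[N:4](C)[C@@H:8](C2CC2)[CH2:7]1`, and its product is `CC(=O)[N:5]1[CH2:7][C@H:8](C2CC2)[N:4](C)[N:2]1C`. The dipole carries an acetyl group on N5, one methyl group on the middle nitrogen N2 and another on N4. The alkene has a bare methylene end at C7, and its cyclopropyl group sits directly on C8. The second member keeps the same dipole and takes the alkene `[CH2:7]=[CH:8]CC#N` instead, giving `CC(=O)[N:5]1[CH2:7][C@H:8](CC#N)[N:4](C)[N:2]1C`. Here a cyanomethyl group sits on C8, with one methylene between that carbon and the cyano group. So the one change stands on an atom that gains a bond: N4-C8 forms there, while N5-C7 forms at the unchanged end. The acetyl group stays on N5 in both products.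

The forecaster pictured the dipole as the electron-rich partner. It reasoned that N5 would reach for C7 and push electron density toward C8. A group that tolerates that density should help the step, and a group that pushes density toward the alkene should hinder it. The forecaster expected the cyanomethyl group to accept density through its methylene link. The cyclopropyl group was expected to push density toward the alkene and to press against the dipole. The forecaster concluded that the cyanomethyl member would have the lower barrier and guessed a size for the gap.

The level is ωB97M-V/def2-TZVP//B3LYP-D3(BJ)/def2-SVP in the gas phase, the energies are given in electronic energy and a barrier is counted from the separated molecules, unless something else is named. Each member's transition state is the endo one; the exo paths are not compared here. The blind forecast that the cyanomethyl member would have the lower barrier holds: the barrier in electronic energy above the separated molecules at ωB97M-V/def2-TZVP//B3LYP-D3(BJ)/def2-SVP in the gas phase for the cyclopropyl member, 15.3 kcal/mol, is higher than that for the cyanomethyl member, 13.3 kcal/mol. As for the size of the gap, the blind forecast of 1.5 kcal/mol for the gap by which the cyanomethyl member would lie below the other, both barriers taken in electronic energy above the separated molecules at ωB97M-V/def2-TZVP//B3LYP-D3(BJ)/def2-SVP in the gas phase, came out 0.5 kcal/mol too small, which counts as a hit. Going from the cyclopropyl group to the cyanomethyl group on C8, the barrier in electronic energy above the separated molecules at ωB97M-V/def2-TZVP//B3LYP-D3(BJ)/def2-SVP in the gas phase of the cyanomethyl member lies 2.0 kcal/mol below that of the cyclopropyl member.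

Next come the two new bonds at the transition state, N4-C8 on the carbon with the changed group and N5-C7 at the methylene end. Here by bond order is meant the Wiberg bond order in the IAO basis, at B3LYP-D3(BJ)/def2-SVP. N5-C7 and N4-C8 are about equally far along at the transition state of the cyclopropyl member. Setting the cyanomethyl member beside it, the two members are about the same in the mean share of their change in bond order that the two forming bonds have made, the share of its change in bond order that N4-C8 has made, the share of its change in bond order that N5-C7 has made and the synchronicity, all at the transition state.

The step ends with the ring closed in both products. The reaction energy in electronic energy between the separate, relaxed molecules of the two sides at ωB97M-V/def2-TZVP//B3LYP-D3(BJ)/def2-SVP in the gas phase for the cyanomethyl member, -50.8 kcal/mol, is lower than that for the cyclopropyl member, -48.6 kcal/mol. The barriers can also be read from the calculation that supplied the geometries, where the barrier in electronic energy above the separated molecules at B3LYP-D3(BJ)/def2-SVP in the gas phase for the cyclopropyl member, 7.7 kcal/mol, is higher than that for the cyanomethyl member, 5.2 kcal/mol.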